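Exam question: trace the reaction of `[CH2-][N+]#CC` with `CC#Cc1ccccn1` from the reactant end of its path to the product end, and state where the transition state lies and how high the barrier stands.

Answer: at the reactant end the two molecules are as drawn, and the new bonds are still absent: `C[C:6]#[N+:9][CH2-:3].C[C:7]#[C:1]c1ccccn1>>C[C:6]1=[N:9][CH2:3][C:1](c2ccccn2)=[C:7]1C`.

In the left-hand molecule, C6 carries a methyl group and is joined to N9 by a triple bond. N9 bears the formal positive charge, and its other neighbour is C3, a methylene end with the formal negative charge. The other molecule holds a triple bond between C7 and C1. C7 carries a methyl group, and C1 carries a pyridine ring, attached through the ring carbon next to the ring nitrogen.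

The drawing joins C6 to C7 and C3 to C1. Two bonds form, C6-C7 and C3-C1, and nothing is drawn as breaking. The drawn product holds a five-membered ring. Going round it, one meets C6, N9, C3, C1 and C7. C7-C1, a triple bond on the left of the arrow, is a double bond in that ring, and C6 is joined to N9 by a double bond there. C3 is now a methylene group between N9 and C1. The methyl groups stay on C6 and C7, the pyridine ring stays on C1, and the formal charges are gone from the drawing.

As drawn, from left to right, this step is a 1,3-dipolar cycloaddition of a nitrile ylide to an alkyne.

What follows is electronic energy at B3LYP-D3(BJ)/def2-SVP in the gas phase wherever nothing else is named, with each barrier counted from the complex of the two partners. By bond order is meant the Wiberg bond order in the IAO basis.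

For the pairs C6 with C7 and C3 with C1, 25% into the stretch of the path in which the bonds change, the electronic energy at B3LYP-D3(BJ)/def2-SVP in the gas phase stands at 12.2 kcal/mol above the complex of the two partners; C6-C7 is 2.40 Å long (bond order 0.20), C3-C1 is 2.62 Å long (0.13).

Where does the transition state lie? The transition state lies at 28% of the stretch of the path in which the bonds change.

How high does it stand? The calculation gives a 12.3 kcal/mol barrier in electronic energy above the complex of the two partners at B3LYP-D3(BJ)/def2-SVP in the gas phase. Beside it stands a 13.1 kcal/mol barrier in electronic energy above the complex of the two partners at ωB97M-V/def2-TZVP//B3LYP-D3(BJ)/def2-SVP in the gas phase.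

How far have the two forming bonds changed at that saddle point? The two forming bonds have made 18% of their change in bond order at the transition state, on average: by that measure (under 40% early, over 60% late) it is early; where it lies on the way, in per cent of the stretch, is another measure.

Along the path the bonds change in one stage.

How do C6-C7 and C3-C1 stand towards the close of the stretch? 97% into the stretch of the path in which the bonds change, the electronic energy at B3LYP-D3(BJ)/def2-SVP in the gas phase stands at 60.3 kcal/mol below the complex of the two partners; C6-C7 is 1.61 Å long (bond order 1.00), C3-C1 is 1.61 Å long (0.95).

At 97% of that stretch the path is not yet at its end: the energy there lies 25.6 kcal/mol above the minimum at the product end of the path. The calculation finds a reaction energy of -85.9 kcal/mol in electronic energy between the minima at the two ends of the path at B3LYP-D3(BJ)/def2-SVP in the gas phase.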